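`C[C:5]1=[C:6](c2cccnc2)[CH2:3][S:9](=O)(=O)[CH2:1]1`

Two bonds have to be broken, C3-S9 and C1-S9, and three others change their order, C3-C6, C5-C1 and C6-C5, in the reaction `C[C:5]1=[C:6](c2cccnc2)[CH2:3][S:9](=O)(=O)[CH2:1]1>>C[C:5]([C:6](c1cccnc1)=[CH2:3])=[CH2:1].O=[S:9]=O`. The step drawn here, read from left to right, is a cheletropic loss of sulfur dioxide from a 3-sulfolene to a diene. The reactant contains a five-membered ring of four carbon atoms and one sulfur atom. Going round it, the atoms run S9, C1, C5, C6, C3 and back to S9. S9 carries two oxygen atoms, each doubly bonded, and a carbon atom on either side, which makes it a sulfone centre. C1 and C3 are methylene carbons: each bears two hydrogen atoms and is bonded to S9 and to one other ring carbon. C5 and C6 are joined by the only double bond of this ring. C5 bears a methyl group. C6 bears a pyridine ring, attached through the carbon separated from the ring nitrogen by one further carbon. The two sides of the sulfone ring are therefore different: the methylene C1 stands next to the methyl-bearing C5, and the methylene C3 next to the pyridine-bearing C6. C3-S9 breaks and C1-S9 breaks, and S9 leaves with both its oxygen atoms as sulfur dioxide, a separate molecule. C3-C6 rises to a double bond, C5-C1 rises to a double bond, and C6-C5 drops to a single bond. The organic product is an open-chain diene whose new features are its two terminal methylene ends, C1 and C3, with the methyl group on C5 and the pyridine ring on C6 at the inner carbons. Counted from the reactant at its lowest located minimum: electronic energies, gas phase, geometries from B3LYP-D3(BJ)/def2-SVP throughout. From B3LYP-D3(BJ)/def2-SVP to B3LYP-D3(BJ)/def2-TZVP this step's barrier goes from 20.6 kcal/mol to 27.1 kcal/mol: by +6.5 kcal/mol. The 477 steps of its class computed alike show +5.2 kcal/mol in the median for that change, eight of ten between +3.7 kcal/mol and +6.3 kcal/mol: this step lies over the upper end of that span. Add the class's median to a barrier at B3LYP-D3(BJ)/def2-SVP: in eight of ten or more of these steps the sum lay within 1.5 kcal/mol of the barrier at B3LYP-D3(BJ)/def2-TZVP; on a next step of the class allow for as much. Held against this step: the sum, 25.8 kcal/mol, lies 1.3 kcal/mol from the barrier at B3LYP-D3(BJ)/def2-TZVP, 27.1 kcal/mol: inside the allowance. With the geometries unchanged, a better level, ωB97M-V/def2-TZVP, gives this step a barrier of 35.0 kcal/mol.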